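`[Rh+2:1]<-1<-2<-3<-4([O:5]C(C(C)(C)C)=[O:3])(<-[cH]5[cH]4[cH]1[cH]2[cH-]53)<-[n:2]1c(ncc(C)c1NCc1cccc(C)c1)-c1[cH:6]cccc1C(C)C>>[Rh+2:1]<-1<-2<-3<-45(<-[cH]6[cH]1[cH]4[cH-]3[cH]62)(<-[n:2]1c(c(cnc1-c1c(ccc[c:6]15)C(C)C)C)NCc1cccc(c1)C)<-[O:5]=C(C(C)(C)C)[OH:3]` Start at the far end of this drawing, on the benzene ring that carries a methyl group. A methylene links that ring to an amine nitrogen, and the amine sits on a pyrimidine bearing its own methyl group. Walk on to N2, the ring nitrogen, and you reach the metal through Rh1-N2. On the other side of N2 the pyrimidine carries a benzene ring, flanked at its link by an isopropyl group and by C6-H6. What else sits on the metal? The ligands of Rh1 at the start include cyclopentadienyl and pivalate. Rh1-O5 holds the pivalate, whose other oxygen is O3. At the start C6 touches Rh1, a contact that is not drawn. The step is a carbon-hydrogen cleavage at rhodium in which a bound carboxylate takes the hydrogen. In the drawing Rh1-C6 and H6-O3 form while C6-H6 breaks. Both energies and geometries were taken from the neural network potential OrbMol v2. The system is a singly charged cation, computed without a counterion.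

The forecaster had the structures, the kind of step and a remark on the starting form, and no number. It reasoned that a cationic rhodium centre with a bare cyclopentadienyl ring, poorer in electrons and less crowded than a permethylated ring, made a good electrophile toward the arene. With the pyrimidine nitrogen and C6 already at the metal, it took the start for a preorganised complex and charged little for bringing the partners together. O3 stood nearby as a strong internal base, which pointed to a concerted hydrogen transfer at moderate cost. The main penalty it saw in the isopropyl group, which kept the aryl twisted against the pyrimidine while the new metallacycle had to flatten, and it pushed its barrier up for that. It pictured a fairly central saddle, somewhat late in metal-carbon bonding, with H6 roughly shared between C6 and O3. For the end it weighed a strong rhodium-aryl bond and a carbonyl-bound acid against the lost carboxylate hold and the planarising strain, and it settled on a gas-phase cation slightly uphill of thermoneutral.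

Now turn to the calculation. What happens between the metal and the arene? Rh1-C6 measures 2.19 Å at the transition state, against 2.49 Å in the first minimum and 2.02 Å in the second minimum. The guess of 2.18 Å for Rh1-C6 at the saddle proved 0.01 Å too short. And the bond that breaks? In the first minimum C6-H6 is 1.08 Å, at the transition state 1.29 Å. The guess for C6-H6 in the transition structure, 1.35 Å, was 0.06 Å too long. Where does the hydrogen go? H6-O3 is 1.37 Å at the saddle point and 0.98 Å in the second minimum. The angle C6-H6-O3 is 167° in the transition state. Around the metal, follow the other contacts. Rh1-N2 passes from 2.14 Å in the first minimum to 2.13 Å in the transition structure and to 2.12 Å in the second minimum. Rh1-O5 moves from 2.02 Å through 2.06 Å in the transition structure to 2.13 Å. The angle N2-Rh1-C6 is 78° in the transition state and 79° in the second minimum.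

What about the energies? OrbMol v2 aims to copy ωB97M-V/def2-TZVPD; a small network taught at that level on similar steps corrected the electronic energies. Zero-point energy is left out of the electronic energies, and a hydrogen moves in this step. The start is the form with one carboxylate arm free, and the cost of reaching it from the chelate is not counted. Barriers start from the starting form, as gas-phase electronic energy. The path passes a saddle point 8.8 kcal/mol above the start. The path started from one starting conformer. On the barrier the forecaster said 11.0 kcal/mol, which is 2.2 kcal/mol too high. Counted from the start, the final form is 10.6 kcal/mol lower, which leaves an activation barrier of 19.4 kcal/mol for the way back. On end minus start the forecaster offered 2.0 kcal/mol, which is 12.6 kcal/mol too high.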